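The question asks which bonds change in `C[Si](C)(C)[C:9](/[CH:2]=[N:1]/C)=[N+:7]=[N-:4]>>C[Si](C)(C)[c:9]1[cH:2][n:1](C)[n:4][n:7]1` and how high the barrier of this step is. The trimethylsilyl group sits on C9, the diazo carbon, and the diazo unit runs from C9 through N7 to the terminal N4. Next to C9 stands C2, the imine carbon, which bears one hydrogen and is double-bonded to N1. N1 carries a methyl group. As drawn, N7 bears a formal positive charge and N4 a formal negative charge. Read along the chain, the atoms N1, C2, C9, N7 and N4 form an open row of five, with a nitrogen at each end. Those two ends are the atoms that can meet: a bond from N1 to N4 closes the row, so a five-membered ring results. The product is `C[n:1]1[cH:2][c:9]([Si](C)(C)C)[n:7][n:4]1`, in which the ring runs N1, C2, C9, N7, N4 and back to N1. Every substituent stays where it stood: the methyl group on N1, the hydrogen on C2, the trimethylsilyl group on C9. Nothing leaves and nothing enters, so reactant and product are isomers. N7 and N4 carry no substituent in either structure. The product is drawn with no formal charges. One bond forms in this step and no bond breaks.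

Now the height of the step. Energies are electronic, at B3LYP-D3(BJ)/def2-SVP; the barrier is counted from the minimum at the reactant end of the path; each number in a solvent rests on single points at the gas-phase geometries and is set against the gas phase; 0.5 kcal/mol or less counts as about the same. For this ring closure the calculation gives a barrier of 9.7 kcal/mol in the gas phase. N4, the terminal atom of the diazo unit, is the atom that takes up the new bond to N1. For acetonitrile, the conductor-like model raises the barrier by 0.7 kcal/mol; SMD raises it by 0.2 kcal/mol: the second counts as about the same as in the gas phase. C9 is the ring carbon that bears silicon in the product. For toluene, the conductor-like model raises the barrier by 0.4 kcal/mol; SMD lowers it by 0.2 kcal/mol: both count as about the same as in the gas phase. C2 is the ring carbon that bears hydrogen. In the conductor-like model the barrier comes out about the same in acetonitrile and in toluene: 0.3 kcal/mol apart. Charges are IAO charges. The labelled atoms are the imine nitrogen N1, the imine carbon C2, the diazo carbon C9 and the two diazo nitrogens N7 and N4; at them N1-N4 forms, C2-C9 gains double-bond character, and N1-C2 and N7-C9 each drop to a single bond. Signs aside, the labelled atoms bear 0.29 e less charge at the transition state than at the reactant end of the path. In every 100 steps computed alike whose labelled atoms bear over 0.10 e less charge, signs aside, at the transition state, acetonitrile in the conductor-like model lowers the barrier in 31, raises it in 34 and leaves it about the same in 35: this step belongs to the 34 with the higher barrier; in SMD acetonitrile leaves this step's barrier about the same.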